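`CC(=O)[N-:9][N+:4](C)=[CH2:6].CC(=O)O[CH:8]=[CH2:2]`

Two bonds have to be made. C6-C8 forms between the methylene end of `[CH2:6]=[N+:4](C)[N-:9]C(C)=O` and the alkene carbon of `[CH2:2]=[CH:8]OC(C)=O` that carries the oxygen of the ester group. N9-C2 forms between the nitrogen bearing the acetyl group and the methylene end of the alkene. Nothing breaks outright: C6-N4 drops to a single bond, and C8-C2 drops to a single bond. N4 carries the formal positive charge and a methyl group, N9 the formal negative charge, and both charges are gone in the product, a five-membered ring of C8, C6, N4, N9 and C2. As drawn, from left to right, this step is a 1,3-dipolar cycloaddition of an azomethine imine to an alkene.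

Where does this step have its saddle point? The calculation located it, with the minima on both sides, by optimisation at B3LYP-D3(BJ)/def2-SVP in the gas phase, and the saddle point has the exo shape.

How high does it stand? Barriers are counted from the separated molecules; unless something else is named they are given in electronic energy, in the gas phase, at B3LYP-D3(BJ)/def2-SVP. For this step the calculation finds a 7.1 kcal/mol barrier in electronic energy above the separated molecules at B3LYP-D3(BJ)/def2-SVP in the gas phase.

And the whole step, from the two molecules to the ring? The same calculation has a reaction energy in electronic energy between the separate, relaxed molecules of the two sides at B3LYP-D3(BJ)/def2-SVP in the gas phase that comes to -48.3 kcal/mol.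

Those structures now stay as they are. Every other level is a single point on them, and the same question returns each time: what energy does this level assign to these geometries?

What does M06-2X/6-31G(d) give? Here the step carries a 9.4 kcal/mol barrier in electronic energy above the separated molecules at M06-2X/6-31G(d)//B3LYP-D3(BJ)/def2-SVP in the gas phase. For the two sides the calculation has a reaction energy in electronic energy between the separate, relaxed molecules of the two sides at M06-2X/6-31G(d)//B3LYP-D3(BJ)/def2-SVP in the gas phase that comes to -55.0 kcal/mol. Going from B3LYP-D3(BJ)/def2-SVP to M06-2X/6-31G(d)//B3LYP-D3(BJ)/def2-SVP, in electronic energy in the gas phase, raises the barrier, counted from the separated molecules, by 2.2 kcal/mol.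

The functional stays and the basis set changes: what does M06-2X/def2-TZVP give? This time the step carries a 12.9 kcal/mol barrier in electronic energy above the separated molecules at M06-2X/def2-TZVP//B3LYP-D3(BJ)/def2-SVP in the gas phase. For the two sides there is a reaction energy in electronic energy between the separate, relaxed molecules of the two sides at M06-2X/def2-TZVP//B3LYP-D3(BJ)/def2-SVP in the gas phase that comes to -47.8 kcal/mol. Going from B3LYP-D3(BJ)/def2-SVP to M06-2X/def2-TZVP//B3LYP-D3(BJ)/def2-SVP, in electronic energy in the gas phase, raises the barrier, counted from the separated molecules, by 5.8 kcal/mol.

One functional remains, with a basis set of its own: what does ωB97X-D/6-311+G(d,p) give? The step carries a 12.1 kcal/mol barrier in electronic energy above the separated molecules at ωB97X-D/6-311+G(d,p)//B3LYP-D3(BJ)/def2-SVP in the gas phase. For the two sides the calculation has a reaction energy in electronic energy between the separate, relaxed molecules of the two sides at ωB97X-D/6-311+G(d,p)//B3LYP-D3(BJ)/def2-SVP in the gas phase that comes to -51.4 kcal/mol. Going from B3LYP-D3(BJ)/def2-SVP to ωB97X-D/6-311+G(d,p)//B3LYP-D3(BJ)/def2-SVP, in electronic energy in the gas phase, raises the barrier, counted from the separated molecules, by 4.9 kcal/mol.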